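I start with what the forecaster had in front of it: the structures, the bonds that change, the level and the medium. It had no number from the calculation, neither an energy nor a length. I begin from the same drawing.

Here is the step: `Fc1cccc([N:4]2[C:1](c3ccccc3)=[CH:7][C:8](=[O:2])[C:6]2=[O:5])c1>>Fc1cccc(/[N:4]=[C:1](\c2ccccc2)[CH:7]=[C:8]=[O:2])c1.[C-:6]#[O+:5]`.

The step drawn here, read from left to right, is a loss of carbon monoxide from a pyrrole-2,3-dione to an imidoylketene.

I read the ring. It has five atoms: N4, C1, C7, C8 and C6. N4 carries the fluorophenyl group and C1 carries the phenyl group. C8 carries O2 and C6 carries O5, so two carbonyl carbons sit side by side. C6 is bonded to N4 and to C8. Two bonds break, N4-C6 and C6-C8, and C6 leaves with O5 as carbon monoxide. The open chain keeps the other atoms. N4-C1 rises to a double bond. C7-C1 drops to a single bond. C8-C7 rises to a double bond, and C8 ends as the ketene carbon with O2. In the departing carbon monoxide, C6-O5 rises to a triple bond.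

Now I follow the forecaster. The forecaster reasoned that the bond between the two carbonyl carbons was intrinsically weak. It expected C6-C8 to be strongly stretched at the transition state. The forecaster judged N4-C6 to be an amide-type bond. It thought the nitrogen would still partly hold the departing carbon, so N4-C6 should stay less stretched. The forecaster thought the aryl groups on N4 and C1 would ease the loss by delocalisation. It reasoned that losing carbon monoxide from a closed-shell ring would still be paid for in electronic energy. The forecaster inferred one figure for the barrier from those two thoughts. The forecaster pictured a late transition state, since the bond breaking would be advanced and the ketene fragment would be largely developed.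

Now the calculation. I commit to an order: lengths, then bond orders, then charges, then energies.

I take the bond from the ring nitrogen. The optimised structures have N4-C6 measuring 1.41 Å at the reactant end of the path and N4-C6 measuring 2.12 Å at the transition state. The forecast of 1.85 Å for N4-C6 was 0.27 Å too short.

I move on to the bond between the two carbonyl carbons. The calculation has C6-C8 measuring 1.56 Å at the reactant end of the path, and it has C6-C8 measuring 2.24 Å at the transition state. For this bond, the forecast of 2.10 Å for C6-C8 was 0.14 Å too short, which counts as a hit.

Lengths alone leave me short, so I want a second measure. By bond order is meant the Wiberg bond order in the IAO basis, by charge the IAO charge, at B3LYP-D3(BJ)/def2-SVP. The bond order of N4-C6 at the transition state, 0.28, and that of C6-C8, 0.26, are about the same. N4-C6 stands at 75% of its change in bond order at the transition state, and C6-C8 stands at 71% of its change in bond order. On average the two breaking bonds stand at 73% of their change in bond order, with a synchronicity of 0.97 at the transition state. Along the path the bonds change in one stage. As for the look of the transition state, the blind forecast that the transition state would be late holds: this is a late transition state.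

I check the frame around the two breaking bonds. At the transition state it shows an N4-C1 bond order of 1.61 at the transition state, a C7-C1 bond order of 1.18 and a C8-C7 bond order of 1.49. The two carbon-oxygen units show a C6-O5 bond order of 2.35 and an O2-C8 bond order of 1.99.

Charges come next, atom by atom. The calculation has C6 with a charge of 0.38 e at the reactant end of the path and C6 with a charge of 0.19 e at the transition state. For the ketene carbon it has C8 with a charge of 0.30 e at the reactant end of the path and C8 with a charge of 0.44 e at the transition state.

Now the energy. The level is B3LYP-D3(BJ)/def2-TZVP//B3LYP-D3(BJ)/def2-SVP in the gas phase and the energies are given in electronic energy, unless something else is named; a barrier is counted from the minimum at the reactant end of the path. The step carries a reaction energy in electronic energy between the minima at the two ends of the path at B3LYP-D3(BJ)/def2-TZVP//B3LYP-D3(BJ)/def2-SVP in the gas phase that comes to 25.4 kcal/mol.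

What does a surrounding medium do to the barrier? Going from the gas phase to a conductor-like polarizable continuum model of toluene at B3LYP-D3(BJ)/def2-SVP, in electronic energy, raises the barrier, counted from the minimum at the reactant end of the path, by 2.5 kcal/mol. Going from the gas phase to the SMD (solvation model based on density) continuum model of toluene at B3LYP-D3(BJ)/def2-SVP, in electronic energy, raises the barrier, counted from the minimum at the reactant end of the path, by 4.0 kcal/mol. Going from the gas phase to a conductor-like polarizable continuum model of acetonitrile at B3LYP-D3(BJ)/def2-SVP, in electronic energy, raises the barrier, counted from the minimum at the reactant end of the path, by 4.6 kcal/mol. Going from the gas phase to the SMD (solvation model based on density) continuum model of acetonitrile at B3LYP-D3(BJ)/def2-SVP, in electronic energy, raises the barrier, counted from the minimum at the reactant end of the path, by 6.1 kcal/mol.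

One question remains: how high is the barrier across the methods?

With the saddle point and the minima on both sides kept as optimised at B3LYP-D3(BJ)/def2-SVP, the barrier in electronic energy above the minimum at the reactant end of the path in the gas phase comes to 40.7 kcal/mol at B3LYP-D3(BJ)/def2-SVP, 38.6 kcal/mol at B3LYP/6-31G(d), 41.5 kcal/mol at M06-2X/6-31G(d), 48.1 kcal/mol at PBE0-D3(BJ)/def2-SVP and 36.0 kcal/mol at B3LYP-D3(BJ)/def2-TZVP. The blind forecast of 36.0 kcal/mol for the barrier in electronic energy above the minimum at the reactant end of the path at B3LYP-D3(BJ)/def2-TZVP//B3LYP-D3(BJ)/def2-SVP in the gas phase was exactly right, which counts as a hit.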